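In `Clc1ccc([N+:1]([BH3-:8])=[CH2:4])cc1>>Clc1ccc([N:1]([BH2:8])[CH3:4])cc1`, the bond to make is H8-C4 and the bond to break is B8-H8. As drawn, from left to right, this step is a hydride shift from boron to carbon in the Lewis adduct of a borane and an imine. The step starts from the Lewis adduct of the borane and the imine, and the B-N bond stays; the saddle point and the path are computed here for that adduct alone, in the gas phase.

What does the reactant hold at its reacting atoms? N1 has three partners: a benzene ring with a chlorine para to the nitrogen, the boron B8, and the methylene carbon C4, to which it is double-bonded. N1 bears a formal positive charge. B8 bears a formal negative charge and three hydrogens, H8 among them.

What does the product hold at the same atoms? Neither N1 nor B8 bears a formal charge. N1 has three single bonds, B8 has two hydrogens beside its nitrogen, and C4 is a methyl carbon with the former H8 as one of its three hydrogens.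

Where do the two atoms that exchange H8 stand? B8 and C4 are both bonded to N1, and the drawing has no bond between them, so one nitrogen separates them.

What becomes of the carbon-nitrogen link? C4-N1 drops to a single bond.

Every barrier is taken from the reactant at its lowest located minimum; a solvent model enters by single points alone, on the geometries optimised in the gas phase; every barrier here is an electronic energy at B3LYP-D3(BJ)/def2-SVP. For this step a barrier of 26.6 kcal/mol in the gas phase stands beside one of 28.1 kcal/mol in a conductor-like polarizable continuum model of toluene; that makes a shift of +1.5 kcal/mol. In the class as counted, 108 steps, the shift of the barrier has +1.4 kcal/mol as its median and +1.0 kcal/mol to +1.8 kcal/mol as the span of eight in ten; this step belongs to those counted and lies within that span. Should a further step of the class come up, add 1.4 kcal/mol to the value in the gas phase, and the result estimates that step's barrier in the conductor-like model of toluene, the margin being 0.4 kcal/mol (so far does the span reach from its median); the margin is on the shift alone, not on how true the continuum model is. On the present step 26.6 kcal/mol plus 1.4 kcal/mol comes out at 28.0 kcal/mol, and the calculation in the conductor-like model of toluene has 28.1 kcal/mol, a distance of 0.1 kcal/mol, inside the margin; the barrier in the gas phase, left as it is, lies 1.5 kcal/mol from the value computed in the conductor-like model of toluene.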